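The question is which bonds are new and which are gone, and between which atoms, in the step `CC(C)C[C:2](=[O:8])[CH:9]=[C:3]=[O:7].CO[C:5]#[CH:1]>>CO[c:5]1[o:8][c:2](CC(C)C)[cH:9][c:3](=[O:7])[cH:1]1`.

On the left, the ketone carbon C2 carries an isobutyl group and the oxygen O8, and it is joined through C9, a carbon with one hydrogen, to the ketene carbon C3, which is double-bonded to both C9 and O7. The partner `[CH:1]#[C:5]OC` is methoxyacetylene: C5 bears the methoxy group, and C1, at the other end of the triple bond, bears one hydrogen. As drawn, from left to right, this step is a [4+2] cycloaddition of an alpha-oxoketene with an alkyne to a 4H-pyran-4-one.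

The product `CO[c:5]1[cH:1][c:3](=[O:7])[cH:9][c:2](CC(C)C)[o:8]1` is a six-membered ring with a ketone group opposite the ring oxygen, and with a methoxy group and an isobutyl group on the two carbons flanking that oxygen. Two bonds form: O8-C5 joins the ketone oxygen to the methoxy-bearing alkyne carbon, and C3-C1 joins the ketene carbon to the hydrogen-bearing alkyne carbon. The double bond C2-O8 drops to a single bond, and O8 is now the ring oxygen. C2-C9 rises to a double bond, while C9-C3 drops to a single bond. C5-C1, the triple bond of the alkyne, stands as a double bond in the ring.

The geometries come from B3LYP-D3(BJ)/def2-SVP and stay the same at both levels; electronic energies in the gas phase are used throughout; by reaction energy is meant the difference between the separate, relaxed molecules of the two sides. For this step the calculation gives a reaction energy of -75.0 kcal/mol at B3LYP-D3(BJ)/def2-SVP and of -70.4 kcal/mol at ωB97M-V/def2-TZVP, a shift of +4.6 kcal/mol. Over 277 counted steps of this class, shifts run from +4.5 kcal/mol to +7.2 kcal/mol in eight cases of ten, with a median of +6.0 kcal/mol; this step is among those counted and lies inside that span. For a further step in this class, the reaction energy at ωB97M-V/def2-TZVP is estimated as the one at B3LYP-D3(BJ)/def2-SVP plus 6.0 kcal/mol, allowing 1.5 kcal/mol, as far as that span reaches from the median; that margin is on the change of level alone. For this step the rule yields -75.0 kcal/mol plus 6.0 kcal/mol, that is -69.0 kcal/mol, against -70.4 kcal/mol at ωB97M-V/def2-TZVP; the two values lie 1.4 kcal/mol apart, inside the margin.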